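Start at the reactant end, where nothing has yet changed and only the drawn structures can be trusted. One partner is `COC(=O)C[N+:5](=[CH2:2])[O-:4]`. In it N5 carries a formal positive charge, is drawn with a double bond to the methylene carbon C2, and is bonded to O4, which carries a formal negative charge. A methylene group bearing the methyl ester is the remaining substituent on N5. The other partner is `N#C[C:8](C#N)=[CH2:1]`, an alkene whose C8 carries both cyano groups and whose C1 is a plain methylene end.

The product is `COC(=O)C[N:5]1[CH2:2][CH2:1][C:8](C#N)(C#N)[O:4]1`, a ring of five atoms as drawn, made up of N5, C2, C1, C8 and O4. Reading the two sides against each other gives the list of what must happen. C2-C1 forms. O4-C8 forms. C2-N5 drops to a single bond, and so does C1-C8. The reacting atoms make a ring of five atoms at the transition state.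

What has to be known beyond this list? Three things. Where on the path does the energy top out, and how high? Do the two new bonds change side by side or one after the other? And where do the atoms stand when the changes are all but done?

A sceptic first asks what the numbers mean. On the bonds, bond orders are Wiberg bond orders in the IAO basis. On the energies, barriers are counted from the complex of the two partners; unless something else is named they are given in electronic energy, in the gas phase, at B3LYP-D3(BJ)/def2-SVP.

Now walk along the path and stop on the way up, looking at the two gaps that have to close, carbon to carbon and oxygen to carbon. In the calculation, at 26% of the stretch of the path in which the bonds change the electronic energy at B3LYP-D3(BJ)/def2-SVP in the gas phase is 6.1 kcal/mol above the complex of the two partners, with C2-C1 at 2.18 Å (bond order 0.33), O4-C8 at 2.46 Å (0.14).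

Where is the top from here? According to the computed path, the transition state lies at 35% of the stretch of the path in which the bonds change. How high is it? The geometry's own level yields a barrier of 6.9 kcal/mol in electronic energy above the complex of the two partners at B3LYP-D3(BJ)/def2-SVP in the gas phase. A single functional is one witness only, and a second one was asked on the same geometries: it returns a barrier of 11.6 kcal/mol in electronic energy above the complex of the two partners at ωB97M-V/def2-TZVP//B3LYP-D3(BJ)/def2-SVP in the gas phase.

Next comes the question of sequence, which the drawn structures leave open. Followed through the whole stretch, along the path C2-C1 changes before O4-C8. How is that placed in numbers? For the carbon-carbon bond, C2-C1 reaches half of its change at 36% of the stretch of the path in which the bonds change. For the oxygen-carbon bond, O4-C8 reaches half of its change at 72% of that stretch.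

What remains is the product end. The things to look at there are again the same two distances, now within the closing ring, and the energy relative to the starting complex. The computed path shows that at 99% of the stretch of the path in which the bonds change the electronic energy at B3LYP-D3(BJ)/def2-SVP in the gas phase is 11.9 kcal/mol below the complex of the two partners, with C2-C1 at 1.56 Å (bond order 0.96), O4-C8 at 1.57 Å (0.83).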